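Student: What can I read off this step from its structures alone?

Tutor: Start with the groups on the reacting atoms in `C[C@:7]1(c2ccc([N+](=O)[O-])cc2)[CH2:1][C:3](=O)[O:9]1>>C[C:7](c1ccc([N+](=O)[O-])cc1)=[CH2:1].O=[C:3]=[O:9]`. C7 carries a methyl group and a para-nitrophenyl ring, and it is a stereocentre as drawn. C1 is a methylene carbon with two hydrogens. C3 carries a carbonyl oxygen, and O9 is bonded to both C3 and C7. As drawn, from left to right, this step is a loss of carbon dioxide from a beta-lactone ([2+2] cycloreversion to an alkene).

The reactant, `C[C@]1(c2ccc([N+](=O)[O-])cc2)CC(=O)O1`, holds a four-membered ring of three carbons and one oxygen. The nitro group on its aryl ring is drawn with a positive nitrogen and a negative oxygen, and the molecule has no net charge. The product side has two separate molecules: the alkene `C=C(C)c1ccc([N+](=O)[O-])cc1` and carbon dioxide `O=C=O`.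

Two bonds are gone on the product side: C1-C3 and C7-O9. C1-C7, a single bond in the lactone, rises to a double bond in the alkene. In that alkene, C1 is a terminal methylene carbon. C7 has three partners there and is no longer a stereocentre. The new carbon-carbon double bond stands directly on the para-nitrophenyl ring. O9-C3 rises to a double bond in carbon dioxide, where C3 has two double bonds to oxygen: one to O9 and one to the former carbonyl oxygen.

One set of geometries, optimised at B3LYP-D3(BJ)/def2-SVP, serves both levels; the comparison is of electronic energies in the gas phase; each reaction energy is taken between the separate, relaxed molecules of the two sides. For this step the calculation gives a reaction energy of -9.4 kcal/mol at B3LYP-D3(BJ)/def2-SVP and of -7.8 kcal/mol at ωB97M-V/def2-TZVP: a shift of +1.6 kcal/mol. Over 172 counted steps of this class, the median shift is +1.2 kcal/mol, with eight of ten between +0.3 kcal/mol and +1.7 kcal/mol; among those counted, this step lies inside that span. With a further step of this class in hand, the class's rule gives that step's reaction energy at ωB97M-V/def2-TZVP as the one at B3LYP-D3(BJ)/def2-SVP plus 1.2 kcal/mol, allowing 0.9 kcal/mol, as far as that span reaches from the median; the margin is on the shift between the two levels alone, not on how accurate either level is. Applied to this step, the rule turns -9.4 kcal/mol into -8.2 kcal/mol (plus 1.2 kcal/mol); at ωB97M-V/def2-TZVP the calculation gives -7.8 kcal/mol; the two values lie 0.4 kcal/mol apart, inside the margin.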